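`C=[CH:2][NH:4]CN.[CH4:7]`

What sits on the reacting atoms as drawn? C2 carries a terminal methylene through its double bond, one hydrogen, and N4. N4 carries one hydrogen and a methylene group that bears an amino group. C7 is the carbon of methane, and H7 is one of its four hydrogens. The reaction as drawn is `C=[CH:2][NH:4]CN.[CH4:7]>>C=[CH:2][CH3:7].NC[NH2:4]`. C7-C2 and N4-H7 form, while H7-C7 and N4-C2 break. In the transition state C2, N4, H7 and C7 form a ring of four atoms.

What would you expect from these structures? The forecaster reasoned that a saturated carbon-hydrogen bond would have to break against a partner that it mistakenly took to be unpolarized, though the enamine's N4-C2 bond is polar. It thought methane would offer neither a good hydride nor a good proton. The forecaster reasoned that the nitrogen lone pair would make C2 reluctant to accept a new carbon. It expected poor orbital overlap in a four-membered saddle. The barrier should then lie close to that of dihydrogen adding across a double bond with no catalyst. The forecaster judged that the bonds traded would roughly balance, and it concluded that the transition state would sit near the middle of the path. The forecaster expected H7-C7 to change before N4-H7, with H7 in flight toward N4. The whole event should run in one stage, with no intermediate on the way.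

Now let us follow the path, and for what comes next, energies are given in electronic energy at B3LYP-D3(BJ)/def2-SVP in the gas phase, unless something else is named, and a barrier is counted from the complex of the two partners; bond orders are Wiberg bond orders in the IAO basis.

Keep your eye on H7 and its two neighbours, C7 and N4. At 25% of the stretch of the path in which the bonds change the electronic energy at B3LYP-D3(BJ)/def2-SVP in the gas phase is 84.2 kcal/mol above the complex of the two partners, with C7-C2 at 2.40 Å (bond order 0.17), N4-H7 at 1.15 Å (0.57), H7-C7 at 1.75 Å (0.29), N4-C2 at 1.48 Å (0.94).

Where does the transition state lie? The transition state comes at 33% of the stretch of the path in which the bonds change. The blind forecast that the transition state would be central holds: judged by how far the bond changes have come at the transition state, 57% on average (under 40% early, over 60% late), the transition state is central; the per cent of the stretch says where it lies on the way, which is another measure.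

How high is that saddle? The calculation gives a barrier in electronic energy above the complex of the two partners at ωB97M-V/def2-TZVP//B3LYP-D3(BJ)/def2-SVP in the gas phase that comes to 89.9 kcal/mol. Beside it stands a barrier in electronic energy above the complex of the two partners at B3LYP-D3(BJ)/def2-SVP in the gas phase that comes to 87.9 kcal/mol. The blind forecast of 90.0 kcal/mol for the barrier in electronic energy above the complex of the two partners at B3LYP-D3(BJ)/def2-SVP in the gas phase came out 2.1 kcal/mol too high.

Do the bonds change together or one after the other? Along the path N4-H7 changes before C7-C2, and along the path C7-C2 changes before N4-C2. H7-C7 is half changed at 22% of the stretch of the path in which the bonds change, and N4-H7 is half changed at 23% of that stretch. For the pair around H7, the blind forecast that H7-C7 would change before N4-H7 along the path does not hold: along the path H7-C7 and N4-H7 change together. The forecast that the path would run in one stage holds: along the path the bonds change in one stage.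

Now turn to N4-C2. At 99% of the stretch of the path in which the bonds change the electronic energy at B3LYP-D3(BJ)/def2-SVP in the gas phase is 37.1 kcal/mol above the complex of the two partners, with C7-C2 at 1.52 Å (bond order 1.03), N4-H7 at 1.02 Å (0.92), H7-C7 at 2.89 Å (0.00), N4-C2 at 2.03 Å (0.21). At 99% of that stretch the path is not yet at its end: the energy there lies 32.1 kcal/mol above the minimum at the product end of the path. For the whole step you get a reaction energy of 5.0 kcal/mol in electronic energy between the minima at the two ends of the path at B3LYP-D3(BJ)/def2-SVP in the gas phase.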